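`[H]/[O+:7]=[C-:4]/[C:1]1(C)C(=O)C[CH2:5]1`

Question: which bonds change in this step, and how high is its barrier? Answer: in the drawn reactant, C1 carries a methyl group and a ketone carbon, and C4 carries O7: `[H]/[O+:7]=[C-:4]/[C:1]1(C)C(=O)C[CH2:5]1>>C[C:1]1=[C:4]([OH:7])[CH2:5]CC1=O`. What changes in this step is this: a carbon-carbon bond forms, a carbon-carbon bond breaks, a carbon-carbon single bond becomes a double bond and a carbon-oxygen double bond becomes a single bond; the class of this step holds steps that start from one molecule, taken from a public data set and computed anew, that share one pattern of such changes with it. The sorting looks at the changing bonds and at which of them share an atom, at nothing beyond in the molecule; the members hold up to 10 non-hydrogen atoms.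

The reactant is a cyclobutanone. C1, the ring carbon next to the ketone carbon, is quaternary: its four neighbours are the methyl group, the ketone carbon, the ring methylene C5 and the exocyclic carbon C4. C4 has two neighbours, C1 and O7, and bears a formal negative charge. O7 is drawn doubly bonded to C4, carries the hydrogen and bears a formal positive charge. The other neighbour of C5 is a second methylene, and that methylene joins the ketone carbon to complete the four-membered ring.

C5-C4 forms and C5-C1 breaks. C4-O7 drops to a single bond, and C4-C1 rises to a double bond. At the saddle point C1, C4 and C5 form a three-membered ring, with O7 outside it. New in the product is a five-membered ring holding the C4-C1 double bond: C4 now bears a hydroxyl group and C5, C1 bears the methyl group and the ketone carbon, and neither C4 nor O7 has a formal charge.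

In this class one molecule passes through the saddle point; its barriers here are measured from the minimum at the reactant end of the path, at B3LYP-D3(BJ)/def2-SVP, gas phase, on that level's own geometries and harmonic frequencies. The energy that vibrations keep at absolute zero, the zero-point energy, differs between starting point and saddle point: that difference is added to the electronic barrier. This step's barrier is 15.9 kcal/mol in electronic energy and 14.9 kcal/mol with zero-point energy: a correction of -1.0 kcal/mol. Four in five of 46 counted steps of the class show a correction from -1.9 kcal/mol to -0.7 kcal/mol, median -1.1 kcal/mol; this step's correction lies inside that range. Taking 1.1 kcal/mol off the electronic barrier of each of these steps gave the one with zero-point energy to within 0.8 kcal/mol in at least four cases in five: the margin to keep. Here: 14.8 kcal/mol with the median correction, 14.9 kcal/mol by the calculation: 0.1 kcal/mol apart, inside the margin.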